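`[H]/[N:8]=[C:9](\[NH:5]C)[CH:7](N)[C:3]#N`

Three bonds carry this step. N5-C3 forms, while C7-C3 breaks and N5-C9 breaks. In the reactant `[H]/[N:8]=[C:9](\[NH:5]C)[CH:7](N)[C:3]#N` the central carbon C9 holds the imine nitrogen N8, the methylamino nitrogen N5 and the carbon C7, and C7 in turn bears an amino group and the cyano carbon C3.

What does the exchange amount to? The cyano group leaves C7 and arrives on N5, and N5 lets go of C9. Two molecules result: `N[CH:7]=[C:9]=[NH:8]` and `C[NH:5][C:3]#N`. In the drawn product, C7-C9 rises to a double bond.

Which atoms are tied up at the saddle point? N5, C3, C7 and C9 form a ring of four reacting atoms there, and N8 stands outside that ring.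

At which level were the structures found? The saddle point and the minima on both sides of it were optimised at B3LYP-D3(BJ)/def2-SVP in the gas phase. Each of the other levels is a single point on those geometries.

How high is the barrier for such an exchange, and how does the number depend on the level named with it? A convention comes before any answer: what follows is electronic energy at B3LYP-D3(BJ)/def2-SVP in the gas phase wherever nothing else is named, with each barrier counted from the minimum at the reactant end of the path.

What does leaving out the dispersion term do, with the basis set kept? Here, set against B3LYP-D3(BJ)/def2-SVP, B3LYP/def2-SVP//B3LYP-D3(BJ)/def2-SVP raises the barrier, counted from the minimum at the reactant end of the path, by 1.5 kcal/mol, both in electronic energy in the gas phase.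

What of the two levels with the other basis set? For one of them, set against B3LYP-D3(BJ)/def2-SVP, M06-2X/def2-TZVP//B3LYP-D3(BJ)/def2-SVP raises the barrier, counted from the minimum at the reactant end of the path, by 3.2 kcal/mol, both in electronic energy in the gas phase. For the remaining one, set against B3LYP-D3(BJ)/def2-SVP, ωB97M-V/def2-TZVP//B3LYP-D3(BJ)/def2-SVP raises the barrier, counted from the minimum at the reactant end of the path, by 3.8 kcal/mol, both in electronic energy in the gas phase.

Now the barriers themselves, in the same order of levels. The optimisation's own level yields an 86.7 kcal/mol barrier in electronic energy above the minimum at the reactant end of the path at B3LYP-D3(BJ)/def2-SVP in the gas phase. Next stands an 88.2 kcal/mol barrier in electronic energy above the minimum at the reactant end of the path at B3LYP/def2-SVP//B3LYP-D3(BJ)/def2-SVP in the gas phase. The third entry is an 89.8 kcal/mol barrier in electronic energy above the minimum at the reactant end of the path at M06-2X/def2-TZVP//B3LYP-D3(BJ)/def2-SVP in the gas phase. The series closes with a 90.5 kcal/mol barrier in electronic energy above the minimum at the reactant end of the path at ωB97M-V/def2-TZVP//B3LYP-D3(BJ)/def2-SVP in the gas phase.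

Where do the two fragments lie with respect to the reactant? The calculation finds a reaction energy in electronic energy between the minima at the two ends of the path at B3LYP-D3(BJ)/def2-SVP in the gas phase that comes to 32.0 kcal/mol. With the dispersion term left out there is a reaction energy in electronic energy between the minima at the two ends of the path at B3LYP/def2-SVP//B3LYP-D3(BJ)/def2-SVP in the gas phase that comes to 31.1 kcal/mol. The third level has a reaction energy in electronic energy between the minima at the two ends of the path at M06-2X/def2-TZVP//B3LYP-D3(BJ)/def2-SVP in the gas phase that comes to 34.7 kcal/mol. The fourth has a reaction energy in electronic energy between the minima at the two ends of the path at ωB97M-V/def2-TZVP//B3LYP-D3(BJ)/def2-SVP in the gas phase that comes to 36.0 kcal/mol.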